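Start with the drawn molecules. The diene `Br[C:9]([CH:1]=[CH2:8])=[CH2:5]` has bromine on C9, one of its two inner carbons; C1 is the other inner carbon and carries only hydrogen. The two ends are methylene ends: C5 is bonded directly to the bromine-bearing C9, while C8 sits one carbon away from it, on the far side of C1. The dienophile `CO/[CH:3]=[CH:6]/C#N` has a methoxy group on C3 and a cyano group on C6, each carbon also carrying one hydrogen. Each end of the diene can reach either carbon of the double bond, and that is the fork.

The para pair of paths is drawn in `Br[C:9]([CH:1]=[CH2:8])=[CH2:5].CO/[CH:3]=[CH:6]/C#N>>CO[C@H:3]1[CH2:5][C:9](Br)=[CH:1][CH2:8][C@@H:6]1C#N`. Here C8-C6 forms and C5-C3 forms. The methylene end beside the bromine goes to the methoxy carbon, and the product `CO[C@H]1CC(Br)=CC[C@@H]1C#N` has the bromine carbon and the cyano carbon across the new ring from each other.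

The meta pair is drawn in `Br[C:9]([CH:1]=[CH2:8])=[CH2:5].CO/[CH:3]=[CH:6]/C#N>>CO[C@@H:3]1[CH2:8][CH:1]=[C:9](Br)[CH2:5][C@H:6]1C#N`. Here C8-C3 forms and C5-C6 forms, and in the product `CO[C@@H:3]1[CH2:8][CH:1]=[C:9](Br)[CH2:5][C@H:6]1C#N` only C5 separates the bromine carbon from the cyano carbon.

On both pairs, C1-C9 rises to a double bond, C8-C1 drops to a single bond and C9-C5 drops to a single bond. The old double bond of the dienophile, between C3 and C6, drops to a single bond as well.

Each pair then splits by name, with the same bonds made on both branches: endo or exo, with cyano as the reference group. That leaves four paths to keep apart: endo para, exo meta, exo para, endo meta. In all four the reacting atoms form a ring of six atoms at the transition state.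

Open questions. How far have the new bonds come at each transition state? Do the two new bonds of a path keep pace? What barrier does each path have, and what differs between the saddle points?

Charges are IAO charges and bond orders are Wiberg bond orders in the IAO basis, at B3LYP-D3(BJ)/def2-SVP.

Taking the paths in turn, the two forming bonds have made 37% of their change in bond order on average at the transition state of the endo para path. That structure has a synchronicity of 1.00 at the transition state of the endo para path. For the second path, the two forming bonds have made 40% of their change in bond order on average at the transition state of the exo meta path, and the calculation has a synchronicity of 0.95 at the transition state of the exo meta path. On the third, the two forming bonds have made 37% of their change in bond order on average at the transition state of the exo para path, with a synchronicity of 0.99 at the transition state of the exo para path. On the fourth, the two forming bonds have made 37% of their change in bond order on average at the transition state of the endo meta path, with a synchronicity of 0.94 at the transition state of the endo meta path. Position along the path, for the whole set: the transition state is early in all four paths.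

Now the energies.

The setting, unless another is named: electronic energy, ωB97M-V/def2-TZVP//B3LYP-D3(BJ)/def2-SVP, the gas phase, with a barrier measured from the separated molecules.

In the calculation, in rising order of the barrier in electronic energy above the separated molecules at ωB97M-V/def2-TZVP//B3LYP-D3(BJ)/def2-SVP in the gas phase: the exo para path, 21.8 kcal/mol; the endo para path, 25.0 kcal/mol, and the exo meta path, 25.2 kcal/mol, and the endo meta path, 26.0 kcal/mol, about the same.

Now the two branches of the para pair, side by side: the barrier in electronic energy above the separated molecules at ωB97M-V/def2-TZVP//B3LYP-D3(BJ)/def2-SVP in the gas phase of the exo para path lies 3.2 kcal/mol below that of the endo para path.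

The exo para path is favoured over the endo para path, of the paths computed.

Across the pairs, the barrier in electronic energy above the separated molecules at ωB97M-V/def2-TZVP//B3LYP-D3(BJ)/def2-SVP in the gas phase of the exo para path lies 3.4 kcal/mol below that of the exo meta path.

For the remaining path, the barrier in electronic energy above the separated molecules at ωB97M-V/def2-TZVP//B3LYP-D3(BJ)/def2-SVP in the gas phase of the endo meta path lies 4.2 kcal/mol above that of the exo para path.

The whole set spans a range of 4.2 kcal/mol between the lowest and the highest value of the barrier in electronic energy above the separated molecules at ωB97M-V/def2-TZVP//B3LYP-D3(BJ)/def2-SVP in the gas phase in the series.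

And the products? In rising order of the reaction energy in electronic energy between the separate, relaxed molecules of the two sides at ωB97M-V/def2-TZVP//B3LYP-D3(BJ)/def2-SVP in the gas phase: the endo para path, -42.3 kcal/mol, and the exo para path, -42.3 kcal/mol, and the endo meta path, -42.0 kcal/mol, and the exo meta path, -42.0 kcal/mol, about the same.

What differs at the saddle points? Take the diene ends. C8 meets C6 in the para pair and C3 in the meta pair; C5 does the reverse.

In rising order of the charge on C8 at the transition state: the endo meta path, -0.30 e; the exo meta path, -0.27 e; the endo para path, -0.23 e, and the exo para path, -0.23 e, about the same.

In rising order of the charge on C5 at the transition state: the endo para path, -0.31 e, and the exo para path, -0.31 e, about the same; the exo meta path, -0.25 e, and the endo meta path, -0.24 e, about the same.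

Now the dienophile carbons, path by path. Endo para has C6 with a charge of -0.22 e at the transition state of the endo para path and C3 with a charge of 0.10 e. Exo meta has C3 with a charge of 0.11 e at the transition state of the exo meta path and C6 with a charge of -0.25 e. Exo para has C6 with a charge of -0.23 e at the transition state of the exo para path and C3 with a charge of 0.11 e. Endo meta has C3 with a charge of 0.09 e at the transition state of the endo meta path and C6 with a charge of -0.21 e.

Do the two new bonds of the para pair stand level? At the transition state of the endo para path, C5-C3 and C8-C6 are about equally far along. Likewise, at the transition state of the exo para path, C8-C6 and C5-C3 are about equally far along.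

For my own check on method, the calculation also has barriers from the geometry step. Endo para has a barrier of 18.9 kcal/mol in electronic energy above the separated molecules at B3LYP-D3(BJ)/def2-SVP in the gas phase on the endo para path. Exo meta has a barrier of 18.8 kcal/mol in electronic energy above the separated molecules at B3LYP-D3(BJ)/def2-SVP in the gas phase on the exo meta path. Exo para has a barrier of 16.1 kcal/mol in electronic energy above the separated molecules at B3LYP-D3(BJ)/def2-SVP in the gas phase on the exo para path. Endo meta has a barrier of 19.9 kcal/mol in electronic energy above the separated molecules at B3LYP-D3(BJ)/def2-SVP in the gas phase on the endo meta path.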